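`C=C/[CH:8]=[N+:6](/C)[CH2-:2].Cl[C:5]#[CH:7]`

The ring in which the bonds change here has five atoms, C8, N6, C2, C7 and C5, and the reaction as drawn is `C=C/[CH:8]=[N+:6](/C)[CH2-:2].Cl[C:5]#[CH:7]>>C=C[C@@H:8]1[N:6](C)[CH2:2][CH:7]=[C:5]1Cl`. The step drawn here, read from left to right, is a 1,3-dipolar cycloaddition of an azomethine ylide to an alkyne.

The ylide `C=C/[CH:8]=[N+:6](/C)[CH2-:2]` has a three-atom unit at its heart. C8 carries a vinyl group and a hydrogen and is drawn doubly bonded to N6; N6 carries a methyl group and the formal positive charge; C2 is a methylene end with the formal negative charge. The alkyne `Cl[C:5]#[CH:7]` is a two-carbon unit: C5 bears the chlorine, C7 bears a hydrogen, and a triple bond joins them. N6 stands between C8 and C2, and C5 and C7 are neighbours, so two new bonds between these ends close a ring.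

The drawn product `C=C[C@H:8]1[C:5](Cl)=[CH:7][CH2:2][N:6]1C` has exactly those two new bonds, C8-C5 and C2-C7, in a five-membered ring. C8-N6 drops to a single bond, and N6 stands neutral with its methyl group. C5-C7 is a double bond there, with the chlorine still on C5, and C8 is now a stereocentre that carries the vinyl group. The drawing leaves open where the transition state lies, how high the barrier stands and how far the two new bonds have come there.

What follows is electronic energy at B3LYP-D3(BJ)/def2-SVP in the gas phase, with each barrier counted from the complex of the two partners, wherever nothing else is named. Bond orders are Wiberg bond orders in the IAO basis and charges are IAO charges.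

The atoms to watch along the path are the two pairs C8 with C5 and C2 with C7. In the calculation, 2% of the way along the stretch of the path in which the bonds change, the electronic energy at B3LYP-D3(BJ)/def2-SVP in the gas phase lies 2.2 kcal/mol above the complex of the two partners; C8-C5 measures 2.81 Å (bond order 0.06), C2-C7 measures 2.73 Å (0.08).

Where along that stretch does the transition state lie? The calculation finds that the transition state is reached at 22% of the stretch of the path in which the bonds change. How high does it stand? The calculation gives a barrier that comes to 3.9 kcal/mol above the complex of the two partners, in electronic energy at B3LYP-D3(BJ)/def2-SVP in the gas phase. Beside it stands a barrier that comes to 4.7 kcal/mol above the complex of the two partners, in electronic energy at ωB97M-V/def2-TZVP//B3LYP-D3(BJ)/def2-SVP in the gas phase.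

How far have C8-C5 and C2-C7 come at the transition state? The two forming bonds have made 17% of their change in bond order at the transition state, on average: by that measure (under 40% early, over 60% late) it is early; where it lies on the way, in per cent of the stretch, is another measure. The path runs in one stage.

C8-C5 and C2-C7 remain the bonds to look at. Along the computed path, 97% of the way along the stretch of the path in which the bonds change, the electronic energy at B3LYP-D3(BJ)/def2-SVP in the gas phase lies 66.4 kcal/mol below the complex of the two partners; C8-C5 measures 1.62 Å (bond order 0.92), C2-C7 measures 1.61 Å (0.96). The path goes on beyond the point at 97% of that stretch: the energy there is still 13.1 kcal/mol above the minimum at the product end of the path. In the calculation, the step has a -79.5 kcal/mol reaction energy between the minima at the two ends of the path, in electronic energy at B3LYP-D3(BJ)/def2-SVP in the gas phase.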